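Start with what sits on the reacting atoms in `O=C1CC[N+:7](=[CH2:3])[N-:5]1.C/[CH:2]=[N:9]/C>>C[C@H:2]1[CH2:3][N:7]2CCC(=O)[N:5]2[N:9]1C`. On the left, a five-membered ring carries two formal charges on neighbouring atoms: N7 is positive, N5 is negative, and the two are bonded to each other. C3 hangs off the ring on N7 as a plain methylene end, with two hydrogens and no other group on it. N5 sits right next to the ring's carbonyl carbon. In the second partner, C2 bears one methyl group and one hydrogen, N9 bears the other methyl group, and a double bond joins C2 and N9.

The product on the right shows which bonds must change. C3-C2 is a new bond between two carbons, and N5-N9 is a new bond between two nitrogens. C3-N7 drops to a single bond, and C2-N9 drops to a single bond. Both formal charges are gone from the drawing, and a new ring of five atoms, made up of C2, C3, N7, N5 and N9, shares N7 and N5 with the old ring. C2 is drawn as a stereocentre, still carrying its methyl group.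

As drawn, from left to right, this step is a 1,3-dipolar cycloaddition of an azomethine imine to an imine. This way round is computed here as a rival to the other one; whether partners of these two kinds take it in an experiment is not said here.

The saddle point and the minima on both sides were optimised at B3LYP-D3(BJ)/def2-SVP, and every other level here is a single point on those geometries. The optimised saddle point is the endo one, and in it the reacting atoms form a ring of five atoms.

Before I plan around this step, I want two answers. How high is the barrier? And how far does that number differ from one level to the next?

Barriers are counted from the separated molecules; unless something else is named they are given in electronic energy, in the gas phase, at B3LYP-D3(BJ)/def2-SVP. On that footing the step has a 14.1 kcal/mol barrier in electronic energy above the separated molecules at B3LYP-D3(BJ)/def2-SVP in the gas phase. For the overall change, the calculation has a reaction energy in electronic energy between the separate, relaxed molecules of the two sides at B3LYP-D3(BJ)/def2-SVP in the gas phase that comes to -14.2 kcal/mol.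

Now the single points, on the same structures. The opening one brings a 22.3 kcal/mol barrier in electronic energy above the separated molecules at B3LYP/6-31G(d)//B3LYP-D3(BJ)/def2-SVP in the gas phase. Beside that barrier stands a reaction energy in electronic energy between the separate, relaxed molecules of the two sides at B3LYP/6-31G(d)//B3LYP-D3(BJ)/def2-SVP in the gas phase that comes to -3.7 kcal/mol. Set against B3LYP-D3(BJ)/def2-SVP, B3LYP/6-31G(d)//B3LYP-D3(BJ)/def2-SVP raises the barrier, counted from the separated molecules, by 8.2 kcal/mol, both in electronic energy in the gas phase.

Keeping that basis set, the next single point brings a 13.9 kcal/mol barrier in electronic energy above the separated molecules at B3LYP-D3(BJ)/6-31G(d)//B3LYP-D3(BJ)/def2-SVP in the gas phase. Its figure for the overall change is a reaction energy in electronic energy between the separate, relaxed molecules of the two sides at B3LYP-D3(BJ)/6-31G(d)//B3LYP-D3(BJ)/def2-SVP in the gas phase that comes to -12.5 kcal/mol. Set against B3LYP-D3(BJ)/def2-SVP, B3LYP-D3(BJ)/6-31G(d)//B3LYP-D3(BJ)/def2-SVP moves the barrier, counted from the separated molecules, by 0.2 kcal/mol, which counts as about the same, both in electronic energy in the gas phase.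

The remaining single point changes both the functional and the basis set, and it brings a 21.7 kcal/mol barrier in electronic energy above the separated molecules at M06-2X/def2-TZVP//B3LYP-D3(BJ)/def2-SVP in the gas phase. For the overall change it has a reaction energy in electronic energy between the separate, relaxed molecules of the two sides at M06-2X/def2-TZVP//B3LYP-D3(BJ)/def2-SVP in the gas phase that comes to -13.2 kcal/mol. Set against B3LYP-D3(BJ)/def2-SVP, M06-2X/def2-TZVP//B3LYP-D3(BJ)/def2-SVP raises the barrier, counted from the separated molecules, by 7.6 kcal/mol, both in electronic energy in the gas phase.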